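`C[N+:3](C)(C)[N-:8][C:7](=[O:5])[c:1]1cccnc1`

The single change between the two reactants is the ring on C7: a 3-pyridyl group in `C[N+:3](C)(C)[N-:8][C:7](=[O:5])[c:1]1cccnc1` and a 4-methylphenyl group in `Cc1cc[c:1]([C:7](=[O:5])[N-:8][N+:3](C)(C)C)cc1`. The rest of the chain is common to both: the carbonyl carbon C7 with O5, the negatively charged N8, and the positively charged N3 with its three methyl groups. The step, drawn for the 3-pyridyl member, is `C[N+:3](C)(C)[N-:8][C:7](=[O:5])[c:1]1cccnc1>>C[N:3](C)C.c1cnc[c:1]([N:8]=[C:7]=[O:5])c1`. The ring moves from carbon to nitrogen: C1-N8 forms, C1-C7 breaks, N8-N3 breaks, and C7-N8 rises to a double bond. Trimethylamine leaves, and the ring ends up on the nitrogen of an isocyanate.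

The varied group thus contains a reacting atom: C1 is a ring member that exchanges its bond to C7 for one to N8. The atoms that differ stand away from it. The ring nitrogen of the 3-pyridyl group is separated from C1 by one ring carbon, and the methyl group of the 4-methylphenyl group sits on the ring carbon opposite C1.

How high is the barrier with each ring? What happens at the two bonds of C1, and at N8-N3, which lies outside the ring? Where does the step end?

What follows is electronic energy at ωB97M-V/def2-TZVP on geometries from B3LYP-D3(BJ)/def2-SVP in the gas phase wherever nothing else is named, with each barrier counted from the minimum at the reactant end of the path. In the calculation, from the 4-methylphenyl member to the 3-pyridyl member the barrier in electronic energy above the minimum at the reactant end of the path at ωB97M-V/def2-TZVP//B3LYP-D3(BJ)/def2-SVP in the gas phase goes up by 2.0 kcal/mol, from 37.9 kcal/mol to 39.9 kcal/mol.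

For the transition states, charges are IAO charges and bond orders are Wiberg bond orders in the IAO basis, at B3LYP-D3(BJ)/def2-SVP. The two bonds of C1 are the ones the change in the ring touches directly, and each can be set against N8-N3. At the transition state of the 3-pyridyl member, N8-N3 is further along than C1-N8, and at the transition state of the 3-pyridyl member, C1-C7 is less advanced than N8-N3. The other ring gives its own pair of answers: at the transition state of the 4-methylphenyl member, N8-N3 is further along than C1-N8, and at the transition state of the 4-methylphenyl member, C1-C7 is less advanced than N8-N3. The ring atom that changes partners carries 0.01 e on C1 at the transition state of the 3-pyridyl member, set against 0.03 e on C1 at the transition state of the 4-methylphenyl member.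

Side by side, the two members are about the same in the share of its change in bond order that C1-N8 has made, the share of its change in bond order that C1-C7 has made, the share of its change in bond order that N8-N3 has made, the charge on C7, the charge on N8 and the charge on N3, all at the transition state. Along the path, the transition state is central in both members.

The path ends at trimethylamine and the isocyanate of each ring: the reaction energy in electronic energy between the minima at the two ends of the path at ωB97M-V/def2-TZVP//B3LYP-D3(BJ)/def2-SVP in the gas phase for the 3-pyridyl member, -21.6 kcal/mol, is higher than that for the 4-methylphenyl member, -22.7 kcal/mol.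

For comparison, the calculation also yields a barrier for the 3-pyridyl member of 36.2 kcal/mol in electronic energy above the minimum at the reactant end of the path at B3LYP-D3(BJ)/def2-SVP in the gas phase and a barrier for the 4-methylphenyl member of 34.2 kcal/mol in electronic energy above the minimum at the reactant end of the path at B3LYP-D3(BJ)/def2-SVP in the gas phase.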